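The forecaster could see the structures at both ends of the step, the list of bonds that change, the level, the medium and what was asked, and it saw no number of the calculation. The step as drawn is `C/[C:7](O)=[C:3](\C)[CH:1]=[C:4](N)N>>C[C:7]1(O)[C:4](N)(N)[CH:1]=[C:3]1C`. In the open chain, double bonds join C7 to C3 and C1 to C4, and a single bond links C3 to C1. C7 carries a hydroxyl group and a methyl group, C3 a methyl group, C1 a hydrogen, and C4 two amino groups. Only one bond forms and none breaks: C7-C4 closes the ring. C7-C3 drops to a single bond, C3-C1 rises to a double bond, and C4-C1 drops to a single bond. The ring of the drawn cyclobutene holds four atoms, C7, C3, C1 and C4, and every substituent stays on the atom that carried it in the chain.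

The forecaster reasoned that this was a thermal electrocyclic closure of a diene. It argued that two terminal double bonds were being traded for one internal double bond plus a small ring. The product would then be less stable than the reactant, and the closure should run uphill. The forecaster judged both termini to carry donors. With donors on both ends, no push-pull pairing would stabilise a polarised transition state. The gem-diamino centre should have to turn from planar to tetrahedral and give up its conjugation with the diene, which would cost energy. The forecaster expected this loss, the price of the small ring and the uphill balance to add up to a barrier well above that of a simple unsubstituted diene closing. Because the closure was expected to run uphill, the transition state should lie on the product side of the halfway point. The forecaster pictured the new bond between the termini as fairly short at that stage but clearly not yet a full single bond.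

Turning to the calculation, energies are given in electronic energy at ωB97M-V/def2-TZVP//B3LYP-D3(BJ)/def2-SVP in the gas phase, unless something else is named, and a barrier is counted from the minimum at the reactant end of the path. The closure carries a reaction energy in electronic energy between the minima at the two ends of the path at ωB97M-V/def2-TZVP//B3LYP-D3(BJ)/def2-SVP in the gas phase that comes to 10.7 kcal/mol. The climb to the saddle point comes next. On the geometries optimised at B3LYP-D3(BJ)/def2-SVP, the saddle point's and those of the minima on both sides, the barrier in electronic energy above the minimum at the reactant end of the path in the gas phase comes to 51.7 kcal/mol at B3LYP-D3(BJ)/def2-SVP, 52.8 kcal/mol at M06-2X/def2-TZVP and 51.1 kcal/mol at ωB97M-V/def2-TZVP. The blind forecast of 37.0 kcal/mol for the barrier in electronic energy above the minimum at the reactant end of the path at ωB97M-V/def2-TZVP//B3LYP-D3(BJ)/def2-SVP in the gas phase was 14.1 kcal/mol too low.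

Geometry is the next question, and the contact that makes the ring is the one to follow. The finished ring has C7-C4 measuring 1.60 Å at the product end of the path. The optimised saddle point has C7-C4 measuring 2.25 Å at the transition state. The forecast of 2.10 Å for C7-C4 was 0.15 Å too short, which counts as a hit.

The electronic description of the step rests on two quantities: charges are IAO charges and bond orders are Wiberg bond orders in the IAO basis, at B3LYP-D3(BJ)/def2-SVP. The new ring bond appears as C7-C4 with a bond order of 0.37 at the transition state, and C7-C4 has made 39% of its change in bond order. The bonds of the former chain appear as C7-C3 with a bond order of 1.29, C3-C1 with a bond order of 1.54 and C4-C1 with a bond order of 1.22. Along the path the bonds change in one stage. That leaves the place of the saddle point on the path. The blind forecast that the transition state would be late does not hold: the saddle point is early.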